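`CS[C:7](=[S:1])[O:9][CH2:8][CH2:5]C1CC1>>CS[C:7]([SH:1])=[O:9].C1CC1[CH:5]=[CH2:8]`

`CS[C:7](=[S:1])[O:9][CH2:8][CH2:5]CC#N>>CS[C:7]([SH:1])=[O:9].N#CC[CH:5]=[CH2:8]`

Read from left to right, both reactions drawn here are of one class: each is a Chugaev elimination.

Single change between the two structures: the group on C5. The cyclopropyl member carries a three-carbon ring there, joined to C5 through one ring carbon; the cyanomethyl member carries a methylene bearing the cyano group. This group stands directly on a reacting atom: C5 is the carbon that gives up H5. Everything else in the two reactants is identical. Each reactant is a dithiocarbonate ester: C7 bears a methylthio group, a double bond to S1 and a single bond to O9, and O9 leads to the methylene C8, which is bonded to C5. The bond changes are the same in both reactions. H5-S1 forms, H5-C5 breaks and C8-O9 breaks. C5-C8 rises to a double bond, O9-C7 rises to a double bond, and C7-S1 drops to a single bond. The reacting atoms H5, S1, C7, O9, C8 and C5 form a ring of six atoms at the transition state. Each reaction gives two products. One is common to both: C7 keeps its methylthio group, holds O9 by a double bond and bears the thiol group made of S1 and the former H5. The other is an alkene with its double bond between C5 and C8: vinylcyclopropane for the cyclopropyl member, allyl cyanide for the cyanomethyl member.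

All barriers here are electronic energies in the gas phase; gaps of 1.0 kcal/mol or less are left uncalled; the geometries come from B3LYP-D3(BJ)/def2-SVP for both levels; the zero of both barriers is the reactant at its lowest located minimum.

The barriers at B3LYP-D3(BJ)/def2-SVP are 39.7 kcal/mol for the cyclopropyl member and 41.0 kcal/mol for the cyanomethyl member; between the two lies a gap of 1.3 kcal/mol, the cyclopropyl member being the lower.

At ωB97M-V/def2-TZVP the barrier is 45.3 kcal/mol for the cyclopropyl member and 46.1 kcal/mol for the cyanomethyl member: 0.8 kcal/mol apart, and so too close to call.

Between B3LYP-D3(BJ)/def2-SVP and ωB97M-V/def2-TZVP the two barriers move by +5.6 kcal/mol (the cyclopropyl member) and +5.1 kcal/mol (the cyanomethyl member); taken as the cyanomethyl member's barrier less the cyclopropyl member's, the gap is +1.3 kcal/mol at B3LYP-D3(BJ)/def2-SVP and +0.8 kcal/mol at ωB97M-V/def2-TZVP, a move of 0.5 kcal/mol.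

Over 74 counted pairs, made of 90 reactions of this class, the sizes of the moves have these medians: 6.0 kcal/mol for a barrier, 0.6 kcal/mol for a gap; for eight of ten gaps the move is 1.2 kcal/mol or less; among the 55 pairs with a called gap at B3LYP-D3(BJ)/def2-SVP the order is the same at ωB97M-V/def2-TZVP for 45, the other way round for none and too close to call for 10; the count holds this pair too.

With a further pair of the class in view, the gap at ωB97M-V/def2-TZVP is usually found within 1.2 kcal/mol of the gap at B3LYP-D3(BJ)/def2-SVP; the barriers themselves move at least twice as far: 6.0 kcal/mol in the median against 0.6 kcal/mol; these numbers are on the change of level alone, not on how true either level is.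

Worked on this pair: a move of 0.5 kcal/mol, within the 1.2 kcal/mol that eight of ten keep; the order of the two is called at B3LYP-D3(BJ)/def2-SVP and too close to call at ωB97M-V/def2-TZVP.

How often such an estimate holds was counted on some computed cases of the class; for further cases it may hold less often.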